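I start with what is drawn: `CC(C)/[CH:6]=[S+:3]/[O-:7].CCC[C:5]#[C:4]C>>CCC[C:5]1=[C:4](C)[O:7][S:3][C@@H:6]1C(C)C`. On the left, C6 carries an isopropyl group and one hydrogen, and it is double-bonded to S3. S3 carries the formal positive charge, and O7 on S3 carries the formal negative charge. In the alkyne, C4 carries a methyl group and C5 carries a propyl group.

Now I read across the arrow. C6-C5 is a new bond. O7-C4 is a new bond. So two bonds form. C6-S3 drops to a single bond. C5-C4 is drawn triple on the left and double on the right. Every atom of both partners is still there in the product. Its ring has five atoms, in the drawn order C5, C4, O7, S3, C6. The methyl group stays on C4, the propyl group on C5, the isopropyl group on C6.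

As drawn, from left to right, this step is a 1,3-dipolar cycloaddition of a sulfine (a thiocarbonyl oxide) to an alkyne.

At the saddle point the reacting atoms form a ring of five atoms. That saddle point and the minima on both sides were optimised at B3LYP-D3(BJ)/def2-SVP in the gas phase, and every other level here is a single point on those geometries. Two questions are open. How high is the barrier at each level? How far apart are the numbers for this one saddle point?

I settle the convention now: energies are given in electronic energy at B3LYP-D3(BJ)/def2-SVP in the gas phase, unless something else is named, and a barrier is counted from the complex of the two partners. For this saddle point the calculation gives a 20.1 kcal/mol barrier in electronic energy above the complex of the two partners at B3LYP-D3(BJ)/def2-SVP in the gas phase.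

I go on to the level whose name differs in the basis set alone. There I get a 19.2 kcal/mol barrier in electronic energy above the complex of the two partners at B3LYP-D3(BJ)/6-31G(d)//B3LYP-D3(BJ)/def2-SVP in the gas phase. Next I change the functional and the basis set at once. This single point yields a 23.7 kcal/mol barrier in electronic energy above the complex of the two partners at PBE0-D3(BJ)/def2-TZVP//B3LYP-D3(BJ)/def2-SVP in the gas phase. One name remains, with a third functional and a fourth basis set. For that one I have a 24.2 kcal/mol barrier in electronic energy above the complex of the two partners at ωB97X-D/6-311+G(d,p)//B3LYP-D3(BJ)/def2-SVP in the gas phase.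

Now the other end of the path, the closed ring. I begin again with the geometry's own level and write down a reaction energy of -53.4 kcal/mol in electronic energy between the minima at the two ends of the path at B3LYP-D3(BJ)/def2-SVP in the gas phase. The second basis set gives a reaction energy of -52.3 kcal/mol in electronic energy between the minima at the two ends of the path at B3LYP-D3(BJ)/6-31G(d)//B3LYP-D3(BJ)/def2-SVP in the gas phase. The next name gives a reaction energy of -46.2 kcal/mol in electronic energy between the minima at the two ends of the path at PBE0-D3(BJ)/def2-TZVP//B3LYP-D3(BJ)/def2-SVP in the gas phase. The last name gives a reaction energy of -53.2 kcal/mol in electronic energy between the minima at the two ends of the path at ωB97X-D/6-311+G(d,p)//B3LYP-D3(BJ)/def2-SVP in the gas phase.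

Back to the barrier. How large is each shift against the geometry's own level? I keep the same order of names. Going from B3LYP-D3(BJ)/def2-SVP to B3LYP-D3(BJ)/6-31G(d)//B3LYP-D3(BJ)/def2-SVP, in electronic energy in the gas phase, moves the barrier, counted from the complex of the two partners, by 0.8 kcal/mol, which counts as about the same. I move to the next name. Going from B3LYP-D3(BJ)/def2-SVP to PBE0-D3(BJ)/def2-TZVP//B3LYP-D3(BJ)/def2-SVP, in electronic energy in the gas phase, raises the barrier, counted from the complex of the two partners, by 3.6 kcal/mol. One shift is left. Going from B3LYP-D3(BJ)/def2-SVP to ωB97X-D/6-311+G(d,p)//B3LYP-D3(BJ)/def2-SVP, in electronic energy in the gas phase, raises the barrier, counted from the complex of the two partners, by 4.1 kcal/mol. Outside that comparison, ωB97M-V/def2-TZVP, which benchmarks usually find more accurate, gives this step a barrier of 27.0 kcal/mol and a reaction energy of -45.1 kcal/mol on the same geometries.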